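`FC(F)(F)[C:1]#[N+:3][O-:2].C[C:7](F)=[CH2:5]`

Student: How high is the barrier of this cycloaddition, and how does the number depend on the level that is quoted with it?

Begin with the bonds. C1-C5 forms and O2-C7 forms; these are the two new bonds, and nothing in the drawing breaks outright. C1 is the carbon of `FC(F)(F)[C:1]#[N+:3][O-:2]` that carries the trifluoromethyl group, and O2 is the oxygen with the negative formal charge at the other end of the same three-atom chain. C5 is the methylene end of `C[C:7](F)=[CH2:5]`, and C7 is the alkene carbon that bears both the methyl group and the fluorine. As the new bonds close, C1-N3 drops to a double bond and C5-C7 drops to a single bond. The product is `C[C@@:7]1(F)[O:2][N:3]=[C:1](C(F)(F)F)[CH2:5]1`. At the saddle point the reacting atoms form a ring of five atoms.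

All structures of this step, the saddle point and the minima on both sides, were optimised at B3LYP-D3(BJ)/def2-SVP in the gas phase. Every other level named below is a single point on those structures. Two questions are open. How high is the climb from the two separate molecules to the saddle point? And what does each of the other levels make of that same climb?

One convention is needed before any energy: unless something else is named, an energy here is an electronic energy at B3LYP-D3(BJ)/def2-SVP in the gas phase, and a barrier is counted from the separated molecules.

As for the climb itself, with the saddle point and the minima on both sides kept as optimised at B3LYP-D3(BJ)/def2-SVP, the barrier in electronic energy above the separated molecules in the gas phase comes to 7.1 kcal/mol at B3LYP-D3(BJ)/def2-SVP, 10.0 kcal/mol at B3LYP-D3(BJ)/def2-TZVP, 11.9 kcal/mol at M06-2X/6-311+G(d,p), 10.5 kcal/mol at M06-2X/6-31G(d), 14.2 kcal/mol at M06-2X/def2-TZVP and 10.1 kcal/mol at PBE0-D3(BJ)/def2-TZVP.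

The reaction energy is a separate matter, and here the calculation yields a reaction energy in electronic energy between the separate, relaxed molecules of the two sides at B3LYP-D3(BJ)/def2-SVP in the gas phase that comes to -55.8 kcal/mol.

What remains is to take the shifts of the barrier in the same order. Going from B3LYP-D3(BJ)/def2-SVP to B3LYP-D3(BJ)/def2-TZVP//B3LYP-D3(BJ)/def2-SVP, in electronic energy in the gas phase, raises the barrier, counted from the separated molecules, by 2.9 kcal/mol. Next, going from B3LYP-D3(BJ)/def2-SVP to M06-2X/6-311+G(d,p)//B3LYP-D3(BJ)/def2-SVP, in electronic energy in the gas phase, raises the barrier, counted from the separated molecules, by 4.8 kcal/mol. After that, going from B3LYP-D3(BJ)/def2-SVP to M06-2X/6-31G(d)//B3LYP-D3(BJ)/def2-SVP, in electronic energy in the gas phase, raises the barrier, counted from the separated molecules, by 3.3 kcal/mol. Then, going from B3LYP-D3(BJ)/def2-SVP to M06-2X/def2-TZVP//B3LYP-D3(BJ)/def2-SVP, in electronic energy in the gas phase, raises the barrier, counted from the separated molecules, by 7.1 kcal/mol. Finally, going from B3LYP-D3(BJ)/def2-SVP to PBE0-D3(BJ)/def2-TZVP//B3LYP-D3(BJ)/def2-SVP, in electronic energy in the gas phase, raises the barrier, counted from the separated molecules, by 3.0 kcal/mol. Outside that comparison, ωB97M-V/def2-TZVP, which benchmarks usually find more accurate, gives this step a reaction energy of -63.7 kcal/mol on the same geometries. ωB97M-V/def2-TZVP also gives this step a barrier of 12.4 kcal/mol, though there it is not clearly the better level.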